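Question: in `FC(F)(F)[C:8]1=[C:2](C(F)(F)F)[C@@:1]2(c3ccco3)O[C@@H:6]1[CH:4]=[CH:3]2>>FC(F)(F)[c:8]1[c:2](C(F)(F)F)[c:1](-c2ccco2)o[cH:6]1.[CH:3]#[CH:4]`, which bonds change between the labelled atoms, and what margin belongs on the barrier of this step?

The step drawn here, read from left to right, is a retro-Diels-Alder loss of an alkyne from a 7-oxanorbornadiene to a furan.

C1 carries a furyl ring, attached through the furyl carbon next to its ring oxygen, and C6 carries one hydrogen. These two bridgehead carbons are linked by the bridging oxygen. C2 and C8 each bear a trifluoromethyl group and share one double bond of the reactant; C2 is bonded to C1, and C8 to C6. C3 and C4 each bear one hydrogen and share the other double bond; C3 is bonded to C1, and C4 to C6. The six carbons C1, C2, C8, C6, C4 and C3 make up a six-membered ring, and the oxygen spans it between C1 and C6. Two bonds break, C1-C3 and C6-C4, and C3 and C4 leave as acetylene, in which C4-C3 is a triple bond. In the remaining ring, C1-C2 rises to a double bond, C8-C6 rises to a double bond, and C2-C8 drops to a single bond. The product is a furan whose ring oxygen joins C1 and C6: C1 now bears that oxygen, C2 and the furyl ring, and C6 bears the oxygen, C8 and its hydrogen.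

The two barriers told here count from the reactant at its lowest located minimum; in this class one molecule passes through the saddle point; all at B3LYP-D3(BJ)/def2-SVP in the gas phase, the geometries and harmonic frequencies too.

Zero-point energy is what a molecule's vibrations keep at absolute zero; a barrier takes in its change from starting point to saddle point.

In electronic energy the barrier is 33.7 kcal/mol, with zero-point energy 30.6 kcal/mol: this step's correction comes to -3.1 kcal/mol.

Four in five of 222 counted steps of the class show a correction from -3.4 kcal/mol to -2.3 kcal/mol, median -2.9 kcal/mol; this step's correction lies inside that range.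

An estimate for a further step of the class: its electronic barrier with 2.9 kcal/mol taken off, give or take 0.6 kcal/mol; at least four counted steps in five bear that out.

The rule's answer for this step is 30.8 kcal/mol, the calculated barrier 30.6 kcal/mol; they part by 0.2 kcal/mol: inside the margin.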